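`CCCC(C)(C)[C:9]#[CH:6].C[B:1](Cl)[Cl:2]`

Two bonds, C6-B1 and C9-Cl2, have to form and one, B1-Cl2, has to break in the step `CCCC(C)(C)[C:9]#[CH:6].C[B:1](Cl)[Cl:2]>>CCCC(C)(C)/[C:9](=[CH:6]/[B:1](C)Cl)[Cl:2]`. As drawn, from left to right, this step is a haloboration of an alkyne, boron and the halogen adding to one side over four centres. Partner A is `[CH:6]#[C:9]C(C)(C)CCC`, which bears C6 and C9, and partner B is `C[B:1](Cl)[Cl:2]`, which bears B1 and Cl2. C6 is the terminal alkyne carbon and carries one hydrogen. C9 carries a quaternary carbon with two methyl groups and a propyl chain. B1 carries a methyl group and two chlorines, and Cl2 is the chlorine that moves from boron to C9. The link between C6 and C9 is drawn triple in partner A and double in the product. Three questions are open from the drawing. How far has each bond come at the saddle point? Which partner gives electrons? What does it cost to bend each partner into shape?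

The optimised saddle point, with a single imaginary frequency of 204i cm-1, has 1.67 Å for C6-B1 and 2.54 Å for C9-Cl2 and 1.98 Å for B1-Cl2 at the transition state. The ends of the path offer the reference distances, starting from the bond that breaks: the reactant end has a B1-Cl2 distance of 1.77 Å at the reactant end of the path. The other end of the path has a C6-B1 distance of 1.55 Å at the product end of the path and a C9-Cl2 distance of 1.77 Å. By bond order is meant the Wiberg bond order in the IAO basis, by charge the IAO charge, at B3LYP-D3(BJ)/def2-SVP. Which of the two new bonds has come further? C6-B1 is further along than C9-Cl2 at the transition state. In figures, C6-B1 stands at 67% of its change in bond order at the transition state, and C9-Cl2 stands at 19% of its change in bond order. For the bond that breaks, B1-Cl2 stands at 37% of its change in bond order. Across the whole set, the three forming and breaking bonds have made 41% of their change in bond order on average, and the transition state is central. Which motion carries the atoms across the saddle point? Of the stretching of the three forming and breaking bonds in the imaginary mode, C9-Cl2 makes up 78%.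

Now the flow of electrons. The gap from the HOMO of partner A to the LUMO of partner B at B3LYP-D3(BJ)/def2-SVP, 6.1 eV, is smaller than the gap from the HOMO of partner B to the LUMO of partner A at B3LYP-D3(BJ)/def2-SVP, 9.7 eV, and in the computed structure partner A has given up 0.38 e of charge at the transition state. At C9 the charge runs from -0.02 e on C9 at the reactant end of the path to 0.22 e on C9 at the transition state. At Cl2 the pair of values is -0.07 e on Cl2 at the reactant end of the path and -0.24 e on Cl2 at the transition state.

The remaining questions concern energy. What follows is free energy (low modes after Grimme, 1 M) at ωB97M-V/def2-TZVP on geometries from B3LYP-D3(BJ)/def2-SVP in the gas phase, with each barrier counted from the complex of the two partners, wherever nothing else is named. As for the price of reshaping the partners, the electronic distortion energy of partner A at B3LYP-D3(BJ)/def2-SVP in the gas phase, 19.0 kcal/mol, is smaller than that of partner B, 30.0 kcal/mol. Against this stands an electronic interaction energy of -42.6 kcal/mol between the two distorted partners at the transition state at B3LYP-D3(BJ)/def2-SVP in the gas phase. How high is the pass? The calculation arrives at a 17.3 kcal/mol barrier above the complex of the two partners, in free energy (low modes after Grimme, 1 M) at ωB97M-V/def2-TZVP//B3LYP-D3(BJ)/def2-SVP in the gas phase. Where does the step end? It closes with a reaction energy that comes to -8.4 kcal/mol between the minima at the two ends of the path, in free energy (low modes after Grimme, 1 M) at ωB97M-V/def2-TZVP//B3LYP-D3(BJ)/def2-SVP in the gas phase.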